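Take the bonds that have to be made and broken in `COC(=O)O[C:2]1=[CH:6][CH2:8]N(C)[CH2:5]1>>COC(=O)O[c:2]1[cH:6][cH:8]n(C)[cH:5]1.[H][H]`. As drawn, from left to right, this step is a loss of dihydrogen from a five-membered ring (a 1,4-elimination across the ring). H8-H5 is the one bond that forms, and H8-C8 and C5-H5 are the two that break. The reactant is a five-membered ring of four carbons and one nitrogen. The ring nitrogen carries a methyl group and is bonded to the ring carbons C5 and C8. Each of these two carbons bears two hydrogens: H5 is one of the pair on C5, and H8 is one of the pair on C8. The other two ring carbons, C2 and C6, are joined by the ring's one double bond. C2 is bonded to C5, and C6 is bonded to C8. C6 carries a single hydrogen. C2 carries no hydrogen; it bears the oxygen of a methyl carbonate group, which links C2 to a carbonyl carbon with a methoxy group on it. H5 and H8 start on two different carbons, and in the reactant these two hydrogens share no bond. Nothing is made or broken at the ring nitrogen, and no bond of the carbonate group changes. In the ring, C6-C2 drops to a single bond, C8-C6 rises to a double bond, and C2-C5 rises to a double bond. The products are dihydrogen and a pyrrole whose ring now holds two carbon-carbon double bonds, with one hydrogen left on each of C5 and C8.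

B3LYP-D3(BJ)/def2-SVP, gas phase, for energies, geometries and harmonic frequencies alike; in this class one molecule passes through the saddle point, and both barriers count from the reactant at its lowest located minimum. Zero-point energy is what a molecule's vibrations keep at absolute zero; a barrier takes in its change from starting point to saddle point. In electronic energy 47.5 kcal/mol, with zero-point energy 42.9 kcal/mol: this reaction's correction comes to -4.6 kcal/mol. Four in five of 159 counted reactions of the class show a correction from -5.1 kcal/mol to -4.5 kcal/mol, median -4.6 kcal/mol. Taking 4.6 kcal/mol off the electronic barrier of each of these reactions gave the one with zero-point energy to within 0.5 kcal/mol in at least four cases in five: the margin to keep. Here: 42.9 kcal/mol with the median correction, 42.9 kcal/mol by the calculation: 0.0 kcal/mol apart, inside the margin.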